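Look first at what sits on the reacting atoms in `COC[CH2:1][OH:7].CS(=O)(=O)/[N:6]=[CH:5]/C>>COC[CH:1]=[O:7].CS(=O)(=O)[NH:6][CH2:5]C`. C1 carries the hydroxyl oxygen O7, which holds H7, and it also bears H1 and a methoxymethyl group. C5 bears a methyl group and is double-bonded to N6. And N6? It carries the sulfonyl group with its own methyl group.

The step drawn here, read from left to right, is an uncatalysed transfer of two hydrogens from an alcohol to an imine.

Which bonds change? Two bonds break, H1-C1 and O7-H7, and two form, H1-C5 and H7-N6. C1-O7 rises to a double bond and C5-N6 drops to a single bond.

What would you forecast from this alone? The forecaster reasoned that the sulfonyl group should make C5 a good hydride acceptor and, mistakenly, that it should make N6 a comfortable proton acceptor, when in fact it makes that nitrogen less basic. It expected the methoxymethyl group to do little for C1 as the hydride departs. Still, the forecaster thought that stretching H1-C1 and O7-H7 in one move, with charge separation and no metal or acid, should keep the barrier up. For the overall balance, the forecaster reasoned that oxidising the primary alcohol should cost roughly what reducing an ordinary imine returns. It expected the sulfonyl group to tip that balance and the step to end downhill.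

So how high is the barrier? One convention comes first: unless something else is named, an energy here is an electronic energy at ωB97M-V/def2-TZVP on geometries from B3LYP-D3(BJ)/def2-SVP in the gas phase and a barrier is counted from the separated molecules. For this saddle point the calculation gives a barrier of 28.7 kcal/mol above the separated molecules, in electronic energy at ωB97M-V/def2-TZVP//B3LYP-D3(BJ)/def2-SVP in the gas phase. The blind forecast of 34.0 kcal/mol for the barrier in electronic energy above the separated molecules at ωB97M-V/def2-TZVP//B3LYP-D3(BJ)/def2-SVP in the gas phase lies 5.3 kcal/mol over the calculated value.

Is that the barrier? It is one of several correct answers, so walk through the kinds of energy with me. Zero-point energy is the vibrational energy that a molecule keeps even at absolute zero. With that term included you arrive at a barrier of 26.0 kcal/mol above the separated molecules, in electronic energy with zero-point energy at ωB97M-V/def2-TZVP//B3LYP-D3(BJ)/def2-SVP in the gas phase. Next you meet a barrier of 25.3 kcal/mol above the separated molecules, in enthalpy at ωB97M-V/def2-TZVP//B3LYP-D3(BJ)/def2-SVP in the gas phase. Move on to free energy and you have a barrier of 38.7 kcal/mol above the separated molecules, in free energy (harmonic, 1 atm) at ωB97M-V/def2-TZVP//B3LYP-D3(BJ)/def2-SVP in the gas phase. What about the low modes? Their treatment brings you to a barrier of 39.7 kcal/mol above the separated molecules, in free energy (low modes after Grimme, 1 atm) at ωB97M-V/def2-TZVP//B3LYP-D3(BJ)/def2-SVP in the gas phase. And the standard state? Change it and you find a barrier of 36.8 kcal/mol above the separated molecules, in free energy (harmonic, 1 M) at ωB97M-V/def2-TZVP//B3LYP-D3(BJ)/def2-SVP in the gas phase. The same standard state with the low-mode treatment gives a barrier of 37.8 kcal/mol above the separated molecules, in free energy (low modes after Grimme, 1 M) at ωB97M-V/def2-TZVP//B3LYP-D3(BJ)/def2-SVP in the gas phase.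

Where does the step lead? The path ends with a -2.8 kcal/mol reaction energy between the minima at the two ends of the path, in electronic energy at ωB97M-V/def2-TZVP//B3LYP-D3(BJ)/def2-SVP in the gas phase. The same two minima also show a -2.9 kcal/mol reaction energy between the minima at the two ends of the path, in electronic energy at B3LYP-D3(BJ)/def2-SVP in the gas phase. Separate the molecules and you get a -3.8 kcal/mol reaction energy between the separate, relaxed molecules of the two sides, in electronic energy at ωB97M-V/def2-TZVP//B3LYP-D3(BJ)/def2-SVP in the gas phase. The blind forecast of -7.0 kcal/mol for the reaction energy in electronic energy between the separate, relaxed molecules of the two sides at ωB97M-V/def2-TZVP//B3LYP-D3(BJ)/def2-SVP in the gas phase lies 3.2 kcal/mol under the calculated value.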